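`C1COC(/[CH:9]=[S+:6]/[O-:5])O1.FC(F)(F)[C:2]#[CH:8]>>FC(F)(F)[C:2]1=[CH:8][C@H:9](C2OCCO2)[S:6][O:5]1`

`N#CC/[CH:9]=[S+:6]/[O-:5].FC(F)(F)[C:2]#[CH:8]>>N#CC[C@H:9]1[S:6][O:5][C:2](C(F)(F)F)=[CH:8]1`

As drawn, from left to right, either reaction is a 1,3-dipolar cycloaddition of a sulfine (a thiocarbonyl oxide) to an alkyne.

The single change between the 1,3-dioxolan-2-yl member and the cyanomethyl member is the group on C9, the sulfine carbon. In the 1,3-dioxolan-2-yl member that group is a saturated five-membered ring with two oxygens, joined to C9 through the ring carbon that lies between them. In the cyanomethyl member it is a methylene carrying a cyano group. The rest of each sulfine is the same chain: C9, which also carries one hydrogen, is double-bonded to S6, and S6, with a positive charge, is bonded to the negatively charged O5. The partner in both members is the same alkyne: C8 is its end carbon with a hydrogen, and C2 carries the trifluoromethyl group. Two bonds form, C9-C8 and O5-C2. C9-S6 drops to a single bond and C8-C2 becomes a double bond. Nothing comes apart as drawn. The changed group sits directly on C9, an atom that gains a bond, and it stays there in the product. Each product is a five-membered ring of C9, C8, C2, O5 and S6, with the trifluoromethyl group on C2, a hydrogen on C8 and the varied group on C9, now a stereocentre.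

The level and the medium stay the same throughout: B3LYP-D3(BJ)/def2-SVP, in the gas phase; which barrier is the lower is said only for gaps over 1.0 kcal/mol; one set of geometries, from B3LYP-D3(BJ)/def2-SVP, serves both kinds of energy, and the harmonic frequencies come from there too; a barrier means, for both members, the height above the separated molecules; the zero-point-corrected energy is the electronic energy plus the zero-point energy of the harmonic vibrations.

The 1,3-dioxolan-2-yl member's barrier stands at 7.7 kcal/mol and the cyanomethyl member's at 8.7 kcal/mol in electronic energy; at 1.0 kcal/mol apart the two are too close to call.

The 1,3-dioxolan-2-yl member comes to a barrier of 8.5 kcal/mol in the zero-point-corrected energy, the cyanomethyl member to one of 9.6 kcal/mol; the 1,3-dioxolan-2-yl member's is the lower by 1.1 kcal/mol.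

The barriers move by +0.8 kcal/mol for the 1,3-dioxolan-2-yl member and by +0.9 kcal/mol for the cyanomethyl member between electronic energy and the zero-point-corrected energy; the cyanomethyl member's barrier less the 1,3-dioxolan-2-yl member's makes a gap of +1.0 kcal/mol before the change and of +1.1 kcal/mol after, a move of 0.1 kcal/mol.

Taking the counted pairs of the class together, 562 pairs of 457 reactions, barriers move by 1.0 kcal/mol in the median, gaps by 0.1 kcal/mol, each taken without its sign; in eight of ten pairs the gap moves by 0.3 kcal/mol at most; of the 276 pairs whose gap is called in electronic energy, the order is kept in the zero-point-corrected energy by 256, turned round by none and too close to call for 20; this pair is among those counted.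

Where a further pair of the class comes in, take the gap in electronic energy as the estimate of the gap in the zero-point-corrected energy, usually to within 0.3 kcal/mol; a barrier by itself moves by 1.0 kcal/mol in the median, at least twice as far as a gap (0.1 kcal/mol); none of these numbers says how accurate the harmonic treatment is.

With 0.1 kcal/mol, the move of this pair's gap lies within the 0.3 kcal/mol that eight of ten keep; in electronic energy the two are too close to call; in the zero-point-corrected energy the 1,3-dioxolan-2-yl member has the lower barrier.

How often such an estimate holds was counted on some computed cases of the class; for further cases it may hold less often.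

A basis as small as def2-SVP describes oxidised sulfur poorly. Outside that comparison, on the same geometries, the more reliable ωB97M-V/def2-TZVP gives electronic barriers of 18.1 kcal/mol for the 1,3-dioxolan-2-yl member and 18.6 kcal/mol for the cyanomethyl member.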